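The forecaster could see the two structures, the bonds that change, the level, the medium and what was asked; it could see no number of the calculation. The step drawn here, read from left to right, is a [2+2] cycloaddition of two ketenes to a 4-alkylidene beta-lactone (the diketene type). Partner A is `C=[C:3]=[O:8]`, which bears C3 and O8, and partner B is `C[C:5](Cl)=[C:6]=O`, which bears C5 and C6. The drawn product holds a four-membered ring. In that product C5 carries the methyl group and the chlorine, and C3 keeps its methylene end. Two bonds form, C5-C3 and C6-O8.

From these structures the forecaster reasoned that C5 would be the electron-rich end of partner B, with the methyl group and the chlorine lone pairs adding to that character. It expected C3 to be an exposed electrophilic centre on the unsubstituted ketene. The forecaster argued that C5-C3 should form first and should carry most of the bonding at the transition state. It expected C6-O8 to be still far out at that point. The forecaster concluded that the transition state would be central overall, since one bond should be largely made and the other barely begun. The forecaster reasoned that the climb from the complex should stem from two cumulated systems twisting while a four-membered ring took shape. It reasoned that a nucleophilic C5 and an exposed C3 should temper that climb.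

The optimised structure has C5-C3 measuring 1.78 Å at the transition state; the forecast of 1.98 Å for C5-C3 was 0.20 Å too long. The carbon-oxygen contact at the same point shows C6-O8 measuring 2.46 Å; the forecast of 2.50 Å for C6-O8 was 0.04 Å too long, which counts as a hit. The finished ring has C5-C3 measuring 1.52 Å at the product end of the path and C6-O8 measuring 1.39 Å.

Distances alone leave open how much bonding is present at the saddle point. By bond order is meant the Wiberg bond order in the IAO basis, by charge the IAO charge, at B3LYP-D3(BJ)/def2-SVP. On that scale the structure has a bond order of 0.56 for C5-C3 at the transition state and a bond order of 0.11 for C6-O8. The two original double bonds stand at a bond order of 1.23 for C5-C6 and a bond order of 1.53 for C3-O8. C5-C3 has covered 57% of the way to its product bond order, and C6-O8 has covered 11% of the way to its product bond order. On average the two forming bonds stand at 34% of their change in bond order. The blind forecast that the transition state would be central does not hold: the saddle point is early. Along the path the bonds change in one stage, and along the path C6-O8 lags behind C5-C3.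

The electronic side of the encounter can be followed through the charge on each molecule. Partner A has taken up 0.39 e of charge at the transition state, and partner B has given up 0.39 e of charge at the transition state. The frontier orbitals of the isolated molecules set the background to that transfer. Partner A has the HOMO of partner A at -6.7 eV at B3LYP-D3(BJ)/def2-SVP and the LUMO of partner A at -1.1 eV at B3LYP-D3(BJ)/def2-SVP. Partner B has the HOMO of partner B at -6.2 eV at B3LYP-D3(BJ)/def2-SVP and the LUMO of partner B at -1.9 eV at B3LYP-D3(BJ)/def2-SVP. These levels offer two pairings, and the gap from the HOMO of partner B to the LUMO of partner A at B3LYP-D3(BJ)/def2-SVP, 5.1 eV, is larger than the gap from the HOMO of partner A to the LUMO of partner B at B3LYP-D3(BJ)/def2-SVP, 4.8 eV.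

The question of cost remains. What follows is electronic energy at ωB97M-V/def2-TZVP on geometries from B3LYP-D3(BJ)/def2-SVP in the gas phase wherever nothing else is named, with each barrier counted from the complex of the two partners. Bringing each molecule into its transition-state shape takes energy, and the electronic distortion energy of partner A at B3LYP-D3(BJ)/def2-SVP in the gas phase, 22.4 kcal/mol, is larger than that of partner B, 12.3 kcal/mol. Against this cost stands an electronic interaction energy of -18.0 kcal/mol between the two distorted partners at the transition state at B3LYP-D3(BJ)/def2-SVP in the gas phase. The step as a whole comes with a reaction energy of -29.3 kcal/mol in electronic energy between the minima at the two ends of the path at ωB97M-V/def2-TZVP//B3LYP-D3(BJ)/def2-SVP in the gas phase. The climb itself comes out as a barrier of 22.7 kcal/mol in electronic energy above the complex of the two partners at ωB97M-V/def2-TZVP//B3LYP-D3(BJ)/def2-SVP in the gas phase. The blind forecast of 26.0 kcal/mol for the barrier in electronic energy above the complex of the two partners at ωB97M-V/def2-TZVP//B3LYP-D3(BJ)/def2-SVP in the gas phase was 3.3 kcal/mol too high.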